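`N#Cc1ccc([C:6]#[N+:8][CH2-:5])cc1.FC(F)(F)[C:9]#[N:1]`

One group changes and nothing else: the substituent on C9 of the nitrile partner is trifluoromethyl in one reaction and 3,5-difluorophenyl in the other. The trifluoromethyl member as drawn: `N#Cc1ccc([C:6]#[N+:8][CH2-:5])cc1.FC(F)(F)[C:9]#[N:1]>>N#Cc1ccc([C:6]2=[N:8][CH2:5][N:1]=[C:9]2C(F)(F)F)cc1`. The 3,5-difluorophenyl member keeps the partner that holds C5, N8 and C6, brings in `Fc1cc(F)cc([C:9]#[N:1])c1` and ends at `N#Cc1ccc([C:6]2=[N:8][CH2:5][N:1]=[C:9]2c2cc(F)cc(F)c2)cc1`.

Reading the drawing for later me: C5 is the methylene end and is bonded to N8, N8 is bonded to C6, and C6 carries the benzene ring with its cyano group. Two new bonds form in the same step, C6-C9 and C5-N1. The product holds a five-membered ring. The triple bond of the nitrile, C9-N1, is drawn as a double bond on the product side, and so is the triple bond C6-N8. The changed group therefore sits directly on an atom that gains a bond, C9, and N1, the atom that takes the other new bond, is the neighbour of C9.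

Open questions. How high is the barrier in each member? What do the two new bonds look like at each transition state? Does the bond on C9 respond to the swap, or the bond on N1? How evenly do the two bonds form? Where does each reaction end?

Barrier now. Here the level is ωB97M-V/def2-TZVP//B3LYP-D3(BJ)/def2-SVP in the gas phase, energies are told in electronic energy and a barrier is measured from the separated molecules, save where something else is named. Across the pair, from the 3,5-difluorophenyl member to the trifluoromethyl member the barrier in electronic energy above the separated molecules at ωB97M-V/def2-TZVP//B3LYP-D3(BJ)/def2-SVP in the gas phase goes down by 7.2 kcal/mol, from 5.8 kcal/mol to -1.4 kcal/mol.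

On to the two transition states. The changed group stands on C9. Start with the bond that ends on that carbon: C6-C9 at the transition state of the 3,5-difluorophenyl member, 2.25 Å, and that bond at the transition state of the trifluoromethyl member, 2.25 Å, are about the same. Then comes the bond that ends on the neighbour of C9: C5-N1 at the transition state of the 3,5-difluorophenyl member, 2.35 Å, is shorter than that bond at the transition state of the trifluoromethyl member, 2.53 Å.

A note on terms: by bond order is meant the Wiberg bond order in the IAO basis, at B3LYP-D3(BJ)/def2-SVP. How far have the two new bonds come in each member? The mean share of their change in bond order that the two forming bonds have made at the transition state of the 3,5-difluorophenyl member, 24%, is larger than that at the transition state of the trifluoromethyl member, 18%. Bond against bond inside one member: at the transition state of the 3,5-difluorophenyl member, C6-C9 and C5-N1 are about equally far along. And how evenly do they change? The synchronicity at the transition state of the 3,5-difluorophenyl member, 0.92, is larger than that at the transition state of the trifluoromethyl member, 0.78. As for the place on the path, the transition state is early in both members.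

Where does each step end? The reaction energy in electronic energy between the separate, relaxed molecules of the two sides at ωB97M-V/def2-TZVP//B3LYP-D3(BJ)/def2-SVP in the gas phase for the trifluoromethyl member, -73.2 kcal/mol, is lower than that for the 3,5-difluorophenyl member, -65.8 kcal/mol.

Which distance at the transition state goes with the barrier in this pair?

In this pair the lower barrier in electronic energy above the separated molecules at ωB97M-V/def2-TZVP//B3LYP-D3(BJ)/def2-SVP in the gas phase goes with the longer C5-N1 distance at the transition state.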